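As drawn, the step is `C1CC1[C:5]([CH:1]=[C:10]=[O:7])=[O:9].FC(F)(F)[CH:8]=[O:4]>>FC(F)(F)[C@H:8]1[O:9][C:5](C2CC2)=[CH:1][C:10](=[O:7])[O:4]1`. The cyclopropyl group sits on C5, the ketone carbon, which stands next to the reacting oxygen O9. The trifluoromethyl group sits directly on the reacting carbon C8, the aldehyde carbon of trifluoroacetaldehyde, and C8 also carries one hydrogen. C1 lies between C5 and C10 and carries one hydrogen as its sole substituent. C10 is the central carbon of the ketene unit, with O7 as its terminal oxygen. The step drawn here, read from left to right, is a [4+2] cycloaddition of an alpha-oxoketene with a carbonyl compound to a 1,3-dioxin-4-one.

Read from left to right, the oxoketene offers a chain of four atoms, O9, C5, C1 and C10, and the aldehyde offers the pair C8 and O4. Two bonds form. O9-C8 joins the ketone oxygen to the aldehyde carbon, and C10-O4 joins the central ketene carbon to the aldehyde oxygen. The ring of the product has six atoms: C8, O9, C5, C1, C10 and O4.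

The drawing marks no bond as breaking outright, and the remaining differences between the two sides lie in the bonds of the chain and of the aldehyde. C5-C1 rises to a double bond. O9-C5 drops to a single bond, and O9 becomes a ring oxygen between C5 and C8. C1-C10 drops to a single bond. C8-O4 drops to a single bond, and O4 becomes a ring oxygen between C8 and C10.

In the product, C8 stands between the two ring oxygens and carries the trifluoromethyl group and its hydrogen. These four different substituents make C8 a stereocentre, and the product is drawn with one defined configuration there. C10 is a ring carbon bonded to C1 and O4, with O7 as its carbonyl oxygen outside the ring. The cyclopropyl group stays on C5, its three-membered ring drawn intact on both sides, and C5 is now a ring carbon of the new carbon-carbon double bond. Every atom of both partners stands in the one product.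

A bond's progress is the share made of its change in Wiberg bond order from end to end of the path; the energies, electronic, in the gas phase, at B3LYP-D3(BJ)/def2-SVP, count from the complex of the two partners. 5.3 kcal/mol is the barrier, -25.4 kcal/mol the reaction energy. The saddle point has O9-C8 at 2.00 Å (bond order 0.27) and C10-O4 at 2.14 Å (bond order 0.17). On the mean the two forming bonds have come 22% of their way at the saddle point; the 179 steps of its class computed alike show a median of 23%, eight of ten between 17% and 31%: this step lies inside that span. Halved at the median of their reaction energies, -23.6 kcal/mol, these steps show a median of 21% at the saddle points of the more downhill half and of 26% in the other half: in this class the bonds have come less far at the saddle points of the more downhill steps; this step is of the more downhill half. Beside two other classes computed alike, from the most downhill on, each with its median reaction energy and the median of how far the bonds have come at its saddle points: 42 steps of the kind a 1,3-dipolar cycloaddition of a nitrile imine to an imine: -52.4 kcal/mol, 21%; this step's own class, 179 steps: -23.6 kcal/mol, 23%; 56 steps of the kind a 1,2-shift of silicon from carbon to oxygen in an acylsilane: +31.7 kcal/mol, 53%. On a next step of this step's class allow for 8 points to either side of the class's median: eight of ten or more of its steps lie within that; less far the more downhill that next step is.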